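In `C[C:9]1=[CH:1][C@@H:8]([Si:5](C)(C)C)[CH:2]=[CH:4]1>>C[C:9]1=[CH:4][C@H:2]([Si:5](C)(C)C)[CH:8]=[CH:1]1` a trimethylsilyl group sits on C8, a ring carbon that also carries one hydrogen, and C8 has C1 and C2 as its ring neighbours. As drawn, from left to right, this step is a [1,5]-sigmatropic shift of a silyl group around a cyclopentadiene ring.

The reactant is a five-membered carbon ring, with C9, C1, C8, C2 and C4 in that order around it. C8 is its one saturated ring carbon. C9 bears a methyl group, while C1, C2 and C4 each bear one hydrogen. The ring holds two double bonds, C9-C1 and C2-C4, and each has one end joined to C8: C1 on one side and C2 on the other. The methyl group stands on neither carbon that exchanges the silicon. C1 lies between C9 and C8, and C4 lies between C9 and C2.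

Si5-C8 breaks and Si5-C2 forms, which places the silyl group on the neighbouring ring carbon. The ring bond between C8 and C2 is drawn single on both sides. C2-C4 drops to a single bond. C9-C1 also drops to a single bond. C8-C1 rises to a double bond, and C4-C9 rises to a double bond.

In the product, C2 is the saturated ring carbon, bearing silicon and its hydrogen, and C8 bears one hydrogen as a double-bond carbon. Drawn without labels, the two structures have the same connections and differ in the handedness mark at the carbon bearing silicon: reactant and product are mirror images.

Gas phase, electronic energies, barriers from the reactant at its lowest located minimum; the geometries come from B3LYP-D3(BJ)/def2-SVP. This step's barrier is 15.7 kcal/mol at B3LYP-D3(BJ)/def2-SVP and 16.1 kcal/mol at B3LYP-D3(BJ)/def2-TZVP: it moves by +0.4 kcal/mol. The class's own record, 212 steps computed alike: a median move of -0.1 kcal/mol, eight of ten from -0.5 kcal/mol to +0.3 kcal/mol: this step lies over the upper end of that span. Between B3LYP-D3(BJ)/def2-SVP and B3LYP-D3(BJ)/def2-TZVP the class's median move is small, -0.1 kcal/mol: on a next step of this class computed alike it is the allowance that counts: 0.4 kcal/mol around the barrier at B3LYP-D3(BJ)/def2-SVP with the median added, as in eight of ten or more of these steps. Tried on this step: 15.6 kcal/mol expected, 16.1 kcal/mol found at B3LYP-D3(BJ)/def2-TZVP: off by 0.5 kcal/mol, outside the allowance.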